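`COC/[C:3](=[N:6]\C)[C:7](C)=[N+:9]=[N-:4]`

Notes to self on this one, starting from the drawing. C3 holds the methoxymethyl group and is double-bonded to N6, and N6 holds a methyl group. The methoxymethyl group is a methylene carbon joined to C3 and to an ether oxygen, and that oxygen holds a methyl group of its own. C3 is joined by a single bond to C7. C7 holds another methyl group and is double-bonded to N9, the central nitrogen of the diazo unit, with the formal plus charge. N9 is double-bonded to N4, the terminal nitrogen, with the formal minus charge. Neither N9 nor N4 has a substituent.

The reaction as drawn: `COC/[C:3](=[N:6]\C)[C:7](C)=[N+:9]=[N-:4]>>COC[c:3]1[n:6](C)[n:4][n:9][c:7]1C`

As drawn, from left to right, this step is a ring closure of an alpha-diazoimine to a 1,2,3-triazole.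

Reading across the arrow, the drawn product has a five-membered ring and carries no formal charges. The new bond is N6-N4, so the imine nitrogen and the terminal diazo nitrogen become neighbours. The methyl group stays on N6, the methoxymethyl group on C3 and the other methyl group on C7. None of the bonds to these three groups counts among the bonds that change. C3-C7, N6-C3, N9-N4 and, as drawn, C7-N9 do count among them, alongside N6-N4.

So what is open? How many stages does the path have? Where does the transition state lie in the stretch of the path in which the bonds change? How high is it? How long is N6-N4 at that place, and what is its bond order? And what separates the two ends of the path?

For the energies, the level is B3LYP-D3(BJ)/def2-SVP in the gas phase and the energies are given in electronic energy, unless something else is named; a barrier is counted from the minimum at the reactant end of the path. For reading the bonds, the bond orders are of Wiberg's kind, in the IAO basis.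

Stages come up straight away. The path has a single stage.

Now the place of the saddle point on that path. The transition state comes at 26% of the stretch of the path in which the bonds change. Judged by how far the bond changes have come, the transition state is early.

The atoms to look at there are N6 and N4, the pair that makes up the new bond. 26% into the stretch of the path in which the bonds change, the electronic energy at B3LYP-D3(BJ)/def2-SVP in the gas phase stands at 5.4 kcal/mol above the minimum at the reactant end of the path; N6-N4 is 2.34 Å long (bond order 0.27).

Next question: the height of the saddle point. The calculation gives a barrier of 5.4 kcal/mol in electronic energy above the minimum at the reactant end of the path at B3LYP-D3(BJ)/def2-SVP in the gas phase. Right beside it stands a barrier of 7.4 kcal/mol in electronic energy above the minimum at the reactant end of the path at ωB97M-V/def2-TZVP//B3LYP-D3(BJ)/def2-SVP in the gas phase.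

From the saddle point, on to the close of the stretch. The pair to watch there is still N6 and N4, now for its length, its bond order and the energy of the molecule at that place. 100% into the stretch of the path in which the bonds change, the electronic energy at B3LYP-D3(BJ)/def2-SVP in the gas phase stands at 21.8 kcal/mol below the minimum at the reactant end of the path; N6-N4 is 1.41 Å long (bond order 1.18). At 100% of that stretch the path is not yet at its end: the energy there lies 6.3 kcal/mol above the minimum at the product end of the path. The step as a whole has a reaction energy of -28.1 kcal/mol in electronic energy between the minima at the two ends of the path at B3LYP-D3(BJ)/def2-SVP in the gas phase.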